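I look at what the forecaster looked at: `C[O:2][C:5]#N.O[C:8](O)=[O:4]>>C[O:2][C:8](O)(O)[O:4][C:5]#N`. The forecaster thought of one concerted exchange around a ring of four atoms. It pictured O2 adding to C8 and O4 swinging onto C5 in the same motion.

I fix the labels now. Partner A is `[O:4]=[C:8](O)O`, which bears O4 and C8, and partner B is `C[O:2][C:5]#N`, which bears O2 and C5. O2 carries the methyl group and is bonded to C5. C5 is the carbon of the cyano group. C8 carries two hydroxyl groups and a double bond to O4. Two bonds form: O2-C8 and C5-O4. One breaks: O2-C5. C8-O4 drops to a single bond. C8 ends up bonded to four oxygen atoms, and C5 ends up bonded to O4.

Now I follow the forecaster's reasoning. It argued that a ring of four atoms would be costly. It reasoned that the orbital overlap would be poor as well. It thought the cyano group would make C5 willing to accept O4. It thought the two hydroxyl groups would make C8 open to attack by O2, which is probably mistaken, since their π donation makes a carbonyl carbon less electrophilic. It judged that the help it expected would stay modest. It argued that O2 would be a weak nucleophile. The forecaster concluded that the step should be uphill since a double bond would be traded away at C8. It then guessed a figure for the barrier. It expected an uphill step to have a transition state resembling the product. It thought the ring would have to close tightly. It expected both forming bonds to be short already and O2-C5 to be stretched. It guessed one length for O2-C8 and one for C5-O4. The forecaster guessed a late transition state.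

I turn to the calculation now. The path has a single stage. Next I need the cost of the climb. Barriers are counted from the separated molecules; unless something else is named they are given in electronic energy, in the gas phase, at ωB97M-V/def2-TZVP//B3LYP-D3(BJ)/def2-SVP. On the geometries optimised at B3LYP-D3(BJ)/def2-SVP, the saddle point's and those of the minima on both sides, the barrier in electronic energy above the separated molecules in the gas phase comes to 57.1 kcal/mol at B3LYP-D3(BJ)/def2-SVP, 61.5 kcal/mol at M06-2X/def2-TZVP and 60.0 kcal/mol at ωB97M-V/def2-TZVP. The blind forecast of 48.0 kcal/mol for the barrier in electronic energy above the separated molecules at ωB97M-V/def2-TZVP//B3LYP-D3(BJ)/def2-SVP in the gas phase lies 12.0 kcal/mol under the calculated value.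

I split the climb into its parts. The 24.0 kcal/mol of electronic energy to distort partner A, the 41.0 kcal/mol of electronic energy to distort partner B and the electronic interaction energy of -7.9 kcal/mol between them add up to the barrier of 57.1 kcal/mol in electronic energy above the separated molecules at B3LYP-D3(BJ)/def2-SVP in the gas phase. I compare the two partners. The electronic distortion energy of partner B at B3LYP-D3(BJ)/def2-SVP in the gas phase, 41.0 kcal/mol, is larger than that of partner A, 24.0 kcal/mol. Orbitals are the next thing I check. The gap from the HOMO of partner A to the LUMO of partner B at B3LYP-D3(BJ)/def2-SVP, 9.0 eV, and the gap from the HOMO of partner B to the LUMO of partner A at B3LYP-D3(BJ)/def2-SVP, 8.9 eV, are about the same.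

Now the geometry. I take the new bond on C8. The optimised structure has O2-C8 at 1.77 Å at the transition state. The forecast of 1.75 Å for O2-C8 is 0.02 Å shorter than the calculated value and counts as a hit. The new bond on C5 comes next. The computed geometry shows C5-O4 at 1.54 Å. The forecast of 1.85 Å for C5-O4 is 0.31 Å longer than the calculated value. Now the bond that breaks. The computed path carries O2-C5 at 1.27 Å at the reactant end of the path and O2-C5 at 1.53 Å at the transition state.

For the remaining questions I need a scale. The bond orders are of Wiberg's kind, in the IAO basis and the charges are IAO charges, at B3LYP-D3(BJ)/def2-SVP. Charge comes up for me here. Partner A has given up 0.19 e of charge at the transition state, and partner B has taken up 0.19 e of charge at the transition state. Next I ask how far each bond has come. I start with the new bond on C8: O2-C8 has made 42% of its change in bond order at the transition state. Then the new bond on C5: C5-O4 has made 55% of its change in bond order. Then the bond that breaks: O2-C5 has made 45% of its change in bond order. On average the three forming and breaking bonds stand at 47% of their change in bond order. The blind forecast that the transition state would be late does not hold: the transition state is central.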